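On seeing `O(C[C@H](c1ccc([c:3]([CH:5]=[CH2:6])c1)C=C)N1CCNCC1)Cc1cc(C(F)(F)F)cc(c1)C(F)(F)F.C[C:2](C)C>>C(F)(F)(F)c1cc(C(F)(F)F)cc(COC[C@@H](N2CCNCC2)c2c[c:3]([CH:5][CH2:6][C:2](C)(C)C)c(C=C)cc2)c1`, the forecaster thought of the tert-butyl radical attacking C6 through C2. It reasoned that the unpaired electron would end up on C5, benzylic and delocalised into the ring. The forecaster expected the second vinyl group, ortho to the reacting one, to extend that delocalisation.

The change drawn is an attack of a carbon radical at the methylene end of a vinyl arene.

Which bonds change? In the drawn structures C6-C2 forms, and C5-C6 falls to a single bond.

What does the exchange of bonds offer? The forecaster reasoned that a new sigma bond gained at the cost of a pi bond would make the step clearly exothermic.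

What helps the approach of the radical, and what opposes it? The forecaster thought the tert-butyl radical nucleophilic, and it judged the polar match with the extended pi system modestly favourable. The forecaster judged the amine and the ether of the remote substituent too far away to affect C6 much. Repulsion from the three methyl groups on C2 should work against the approach, and C2 should have to pyramidalise. Attack at a terminal methylene carbon should keep that penalty moderate.

What should the transition state look like? The forecaster concluded that a reactive radical in an exothermic step would have an early transition state with a long forming bond.

What should the barrier include? The forecaster reasoned that the barrier would also contain the loss of the dispersion attraction between the bound partners, which would raise it somewhat.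

Now the calculation. Both energies and geometries were produced by OrbMol v2, which is a neural network potential. Gas-phase electronic energy is meant, measured from the complex of both partners.

How much energy does the step release? The step as a whole has a reaction energy of -26.9 kcal/mol between the minima at either end.

How high is the barrier? The step carries a 4.5 kcal/mol barrier. The blind guess of 6.0 kcal/mol for the barrier turned out 1.5 kcal/mol too high. Only one starting conformer and arrangement of the partners was followed.

What happens around C5? Across the three structures the computation shows C5-C6 of length 1.33 Å at the start of the path, C5-C6 at 1.35 Å in the transition structure and C5-C6 at 1.49 Å at the product end of the path. The link from the ring to C5 appears as C3-C5 at 1.48 Å at the reactant end, C3-C5 at 1.47 Å at the transition state and C3-C5 at 1.41 Å in the path's last minimum.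

That leaves the new bond. The optimised product has a C6-C2 length of 1.55 Å in the path's last minimum. The saddle point has a C6-C2 length of 2.31 Å at the transition state. The forecast of 2.35 Å for C6-C2 was 0.04 Å too long. The potential was built to copy ωB97M-V/def2-TZVPD.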